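The step as drawn is `COC(=O)c1ccc([C:9]#[N+:4][N-:1][C:3](C)=[O:2])cc1>>COC(=O)c1ccc(-[c:9]2[n:4][n:1][c:3](C)[o:2]2)cc1`. Start with the atoms that react and what sits on them. C9 carries a benzene ring, and that ring bears the ester group at the para position. C9 is triple-bonded to N4, which has the formal positive charge. N4 is joined to N1, which has the formal negative charge. At the far end of the chain, N1 is joined to C3, and C3 carries a methyl group and a double bond to O2.

As drawn, from left to right, this step is a ring closure of an N-acyl nitrile imine to a 1,3,4-oxadiazole.

O2 and C9 stand at the two ends of this chain, so a ring closes between them. The product holds a five-membered ring. As drawn, one new bond forms, C9-O2, and no bond breaks.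

That leaves several things to establish. How close are O2 and C9 at the saddle point? How far has the bonding along the chain changed by then? Does the charge on either end of the new bond shift? How high is the barrier, and where does the step end?

Take the distance. The saddle point shows a C9-O2 distance of 2.32 Å at the transition state, and the closed ring has a C9-O2 distance of 1.36 Å at the product end of the path.

Next comes the bonding along the chain. The charges are IAO charges and the bond orders are of Wiberg's kind, in the IAO basis, at B3LYP-D3(BJ)/def2-SVP. The new contact and the carbonyl bond appear as C9-O2 with a bond order of 0.21 at the transition state and C3-O2 with a bond order of 1.63. Two of the remaining bonds of the chain appear as C9-N4 with a bond order of 2.20 and N1-C3 with a bond order of 1.21. How far along is the new bond? C9-O2 stands at 16% of its change in bond order. As for its place on the path, this is an early transition state.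

Now the charges at the two ends. The path takes C9 with a charge of 0.10 e at the reactant end of the path to C9 with a charge of 0.18 e at the transition state. It takes O2 with a charge of -0.47 e at the reactant end of the path to O2 with a charge of -0.46 e at the transition state.

Is anything hidden between the two ends of the path? The path has a single stage.

What does the climb cost? Energies are given in electronic energy with zero-point energy at PBE0-D3(BJ)/def2-SVP//B3LYP-D3(BJ)/def2-SVP in the gas phase, unless something else is named, and a barrier is counted from the minimum at the reactant end of the path. The calculation arrives at a 6.1 kcal/mol barrier in electronic energy with zero-point energy above the minimum at the reactant end of the path at PBE0-D3(BJ)/def2-SVP//B3LYP-D3(BJ)/def2-SVP in the gas phase.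

Does a surrounding medium change that picture? Going from the gas phase to the SMD (solvation model based on density) continuum model of acetonitrile at B3LYP-D3(BJ)/def2-SVP, in electronic energy, raises the barrier, counted from the reactant at its lowest located minimum, by 1.4 kcal/mol.

And the end point? The step closes with a reaction energy in electronic energy with zero-point energy between the minima at the two ends of the path at PBE0-D3(BJ)/def2-SVP//B3LYP-D3(BJ)/def2-SVP in the gas phase that comes to -35.8 kcal/mol.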